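`C[Si](C)(C)C[n:7]1[n:5][c:2](C)[o:3][c:6]1=O>>C[Si](C)(C)C[N-:7][N+:5]#[C:2]C.O=[C:6]=[O:3]`

`CC(=O)c1ccc(-[n:7]2[n:5][c:2](C)[o:3][c:6]2=O)cc1>>CC(=O)c1ccc([N-:7][N+:5]#[C:2]C)cc1.O=[C:6]=[O:3]`

Each of the two reactions drawn here, read from left to right, is a loss of carbon dioxide from a 1,3,4-oxadiazol-2(3H)-one to a nitrile imine.

The single change between the two structures is the group on N7: a (trimethylsilyl)methyl group in the (trimethylsilyl)methyl member, a 4-acetylphenyl group in the 4-acetylphenyl member. In the (trimethylsilyl)methyl member, a methylene carbon links N7 to a silicon atom bearing three methyl groups. In the 4-acetylphenyl member, N7 is bonded directly to a benzene ring, with the acetyl group para to that attachment. Each reactant contains a five-membered ring made up of N7, N5, C2, O3 and C6. C2 carries a methyl group and is double-bonded to N5, while C6 carries an exocyclic carbonyl oxygen and is singly bonded to O3 and N7. In both reactions two ring bonds break, C2-O3 and N7-C6, and no new pair of atoms is joined. As drawn, C2-N5 rises to a triple bond and C6-O3 rises to a double bond. The varied group therefore sits on a reacting atom, N7, at one end of the breaking bond N7-C6. The products are carbon dioxide, made up of C6, O3 and the carbonyl oxygen, and an open chain running from C2 through N5 to N7, drawn with a positive charge on N5 and a negative charge on N7. The varied group remains on N7 in this chain.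

Each structure is optimised at B3LYP-D3(BJ)/def2-SVP, and the harmonic frequencies are computed on it at the same level; either member's barrier starts from the reactant at its lowest located minimum; gaps of 1.0 kcal/mol or less are left uncalled; all barriers here come from one level, B3LYP-D3(BJ)/def2-SVP, in the gas phase; for the free energies every molecule counts as an ideal gas at 1 atm and 298.15 K. In electronic energy, the (trimethylsilyl)methyl member has a barrier of 55.0 kcal/mol and the 4-acetylphenyl member one of 53.3 kcal/mol; between the two lies a gap of 1.7 kcal/mol, the 4-acetylphenyl member being the lower. In free energy the barrier is 50.6 kcal/mol for the (trimethylsilyl)methyl member and 47.6 kcal/mol for the 4-acetylphenyl member, a gap of 3.0 kcal/mol with the 4-acetylphenyl member as the lower. From electronic energy to free energy the (trimethylsilyl)methyl member's barrier moves by -4.4 kcal/mol and the 4-acetylphenyl member's by -5.7 kcal/mol; the gap between the two, counted as the 4-acetylphenyl member's barrier less the (trimethylsilyl)methyl member's, changes from -1.7 kcal/mol to -3.0 kcal/mol, by 1.3 kcal/mol. Taking the counted pairs of the class together, 86 pairs of 41 reactions, a single barrier moves by a median of 5.6 kcal/mol, the gap of a pair by a median of 0.5 kcal/mol, signs left aside; eight of ten gaps keep within 1.2 kcal/mol; counted over the 29 pairs whose gap is called in electronic energy: the same order in free energy in 28, the other order in none, too close to call in 1; this pair is one of those counted. Turning to a further pair of the class, what the gap is in electronic energy serves as the estimate in free energy, and 1.2 kcal/mol is what eight of ten keep within; a single barrier is another matter: its median move, 5.6 kcal/mol, is at least twice the gap's, 0.5 kcal/mol; these numbers leave aside how near the harmonic treatment comes to the truth. This pair's own move of the gap, 1.3 kcal/mol, lies beyond the 1.2 kcal/mol of eight in ten; the pair's order holds: the 4-acetylphenyl member has the lower barrier in electronic energy and in free energy.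

How often such an estimate holds was counted on some computed cases of the class; for further cases it may hold less often.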